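`COC(=O)[C:10]1=[CH:1][C@@H:3]2[C:2](=O)[O:7][C@H:11]1[C:9](c1cccs1)=[CH:5]2`

Which bonds have to be made and broken between C3, C2, C11 and O7 in `COC(=O)[C:10]1=[CH:1][C@@H:3]2[C:2](=O)[O:7][C@H:11]1[C:9](c1cccs1)=[CH:5]2>>COC(=O)[c:10]1[cH:1][cH:3][cH:5][c:9](-c2cccs2)[cH:11]1.O=[C:2]=[O:7]`?

The step drawn here, read from left to right, is a retro-Diels-Alder loss of carbon dioxide from the bicyclic adduct of a 2-pyrone and an alkyne.

C3-C2 and C11-O7 break. Every other bond that changes joins atoms already bonded on the left.

What is the molecule on the left? `COC(=O)[C:10]1=[CH:1][C@H:3]2[CH:5]=[C:9](c3cccs3)[C@@H:11]1[O:7][C:2]2=O` is a bicycle with C3 and C11 as its bridgeheads. Three bridges of two atoms link them: C1 and C10, joined by a double bond; C5 and C9, joined by a double bond; and the lactone unit of C2 and O7, with C2 bonded to C3 and O7 bonded to C11.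

What sits at the reacting atoms? C3 and C11 each carry one hydrogen, and C2 carries a carbonyl oxygen. C10 and C9, the two neighbours of C11 in the carbon ring, carry the methyl ester group and a thiophene ring respectively; the thiophene ring is attached through a carbon bonded to its sulfur.

What stands on the right? `O=[C:2]=[O:7]` is carbon dioxide, built from C2, O7 and the carbonyl oxygen, and O7-C2 rises to a double bond. `COC(=O)[c:10]1[cH:1][cH:3][cH:5][c:9](-c2cccs2)[cH:11]1` is a benzene ring of C10, C1, C3, C5, C9 and C11, with the ester and thiophene substituents meta to each other across C11.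

How do the carbon ring's bonds differ between the two sides? C3-C1, C3-C5, C10-C11 and C11-C9, drawn single on the left, gain double-bond character. C1-C10 and C5-C9, drawn double on the left, become bonds of the benzene ring.

One set of geometries, optimised at B3LYP-D3(BJ)/def2-SVP, serves both levels; by reaction energy is meant the difference between the separate, relaxed molecules of the two sides; all energies are electronic energies in the gas phase.

This step's reaction energy reads -45.3 kcal/mol at B3LYP-D3(BJ)/def2-SVP and -50.2 kcal/mol at B3LYP-D3(BJ)/def2-TZVP, a shift of -4.9 kcal/mol.

For this class (367 counted steps), the same change of level shifts the reaction energy by -5.2 kcal/mol in the median, by -6.1 kcal/mol to -4.8 kcal/mol in eight of ten; this step is among those counted and lies inside that span.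

For a further step of this class, take 5.2 kcal/mol off the value at B3LYP-D3(BJ)/def2-SVP, and the result estimates its reaction energy at B3LYP-D3(BJ)/def2-TZVP, with a margin of 0.9 kcal/mol, that span's farthest reach from its median; the margin tells how well the one level can stand in for the other in this class, not how accurate either is.

Worked on this step, -45.3 kcal/mol less 5.2 kcal/mol makes -50.5 kcal/mol; at B3LYP-D3(BJ)/def2-TZVP the calculation gives -50.2 kcal/mol, a gap of 0.3 kcal/mol, inside the margin. B3LYP-D3(BJ)/def2-TZVP puts this step's reaction energy too low: on the same geometries ωB97M-V/def2-TZVP gives -42.2 kcal/mol.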